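`COC(=O)[N-:7][N+:3](C)=[CH2:4].CO[CH:9]=[CH2:1]>>COC(=O)[N:7]1[N:3](C)[CH2:4][CH2:1][C@H:9]1OC`

`COC(=O)[N-:7][N+:3](C)=[CH2:4].C[CH:9]=[CH2:1]>>COC(=O)[N:7]1[N:3](C)[CH2:4][CH2:1][C@H:9]1C`

The two reactions shown share their class: either one, taken from left to right as drawn, is a 1,3-dipolar cycloaddition of an azomethine imine to an alkene.

One change separates the two drawings: the group on C9 is methoxy in the methoxy member and methyl in the methyl member. Left-hand side, both members: two separate molecules. One is the azomethine imine, with a formal positive charge on N3, a double bond from N3 to the methylene carbon C4, and a formal negative charge on the neighbouring N7, which also carries the methyl ester group. The other is the alkene, with C1 as its methylene end, double-bonded to C9. Right-hand side, both members: one molecule, a five-membered ring with two neighbouring nitrogens. Going round it: N7, N3, C4, C1, C9, then N7 again.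

New on the right: C4-C1 forms and N7-C9 forms. C4-N3 drops to a single bond, and so does C1-C9. The formal charges on N3 and N7 are gone.

The changed group sits directly on an atom whose bonds change. On the left it is on the alkene carbon C9; on the right it is on the ring carbon C9, now bonded to both N7 and C1. In the methoxy member it is attached through oxygen, in the methyl member through carbon.

For both members the reaction energy is taken between the separate, relaxed molecules of the two sides, right-hand side less left-hand side; only the kind of energy changes; level and medium stay B3LYP-D3(BJ)/def2-SVP and the gas phase; the structures of reactants and products were optimised once, at B3LYP-D3(BJ)/def2-SVP, and their harmonic frequencies come from that level too; a difference of 1.0 kcal/mol or less is too close to call; above that, the lower reaction energy is the more negative or less positive one; each free energy is that of ideal gases at 1 atm and 298.15 K; where two molecules become one, the free motion of two is traded for vibration in one, and the entropy so lost puts the reaction energy in free energy above the electronic one. In electronic energy the reaction energy of the methoxy member is -51.8 kcal/mol and that of the methyl member -50.8 kcal/mol; neither is named as the lower, since 1.0 kcal/mol is too close to call. Taken in free energy, the reaction energy is -34.3 kcal/mol in the methoxy member's case and -32.0 kcal/mol in the methyl member's, so that the methoxy member lies 2.3 kcal/mol lower. The difference, the methyl member's reaction energy less the methoxy member's, is itself a reaction energy: that of a formal exchange, the methyl member's reaction run forwards and the methoxy member's run backwards. The methoxy member's reaction energy shifts by +17.5 kcal/mol between electronic energy and free energy; the methyl member's shifts by +18.8 kcal/mol; the difference reads +1.0 kcal/mol in electronic energy and +2.3 kcal/mol in free energy and so changes by 1.3 kcal/mol. Within the class (113 counted pairs from 146 reactions), the median sizes are 18.5 kcal/mol for the shift of a reaction energy and 0.6 kcal/mol for the change of a difference; in eight pairs out of ten the change stays at 1.0 kcal/mol or less; for the 82 pairs that can be ranked in electronic energy, the ranking in free energy is the same in 72, reversed in none and too close to call in 10; the pairs counted for the class include this pair. Given a further pair from this class, carry the difference in electronic energy over unchanged; eight times out of ten the difference in free energy lies within 1.0 kcal/mol of that; the ranking is kept in 72 of 82 ranked pairs; a difference changes by 0.6 kcal/mol in the median, a reaction energy on its own shifts by 18.5 kcal/mol: at least twice as much; the 1.0 kcal/mol reflects how the differences scatter, not how accurate the harmonic treatment is. Held against that rule, this pair's difference changes by 1.3 kcal/mol, outside the rule's 1.0 kcal/mol; and a ranking is possible in free energy (the methoxy member lower) but not in electronic energy.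

How often such an estimate holds was counted on some computed cases of the class; for further cases it may hold less often.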